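In the reaction `C[C:4]1=[CH:6][CH2:7][CH:10]=[C:9](C(F)F)[CH2:5]1>>C[c:4]1[cH:6][cH:7][cH:10][c:9](C(F)F)[cH:5]1.[H][H]`, the methylene carbon C5 is bonded to C4, which bears a methyl group, and to C9, which bears a difluoromethyl group. As drawn, from left to right, this step is a loss of dihydrogen from a cyclohexa-1,4-diene to an arene. The other methylene carbon, C7, is bonded to C6 and C10, and each of these two bears one hydrogen. The reactant is a six-membered carbon ring with two double bonds, C6-C4 and C9-C10, and a methylene carbon stands on each side between them. Each methylene carbon carries two hydrogens, and one of each pair reacts: H5 on C5 and H7 on C7. The C5-H5 and H7-C7 bonds break, and the H7-H5 bond forms between those two hydrogens, giving dihydrogen, `[H][H]`. In the ring, C7-C6, C7-C10, C4-C5 and C5-C9 gain double-bond character. The new ring of `C[c:4]1[cH:6][cH:7][cH:10][c:9](C(F)F)[cH:5]1` is a benzene ring, and C5 and C7 now bear one hydrogen each. Geometries from B3LYP-D3(BJ)/def2-SVP; on them electronic energies in the gas phase, barriers from the reactant at its lowest located minimum. The barrier of this step: 48.2 kcal/mol at B3LYP-D3(BJ)/def2-SVP; 48.5 kcal/mol at B3LYP-D3(BJ)/def2-TZVP; the move, +0.3 kcal/mol. In its class, 100 steps computed alike, the same change comes to +0.4 kcal/mol in the median and to between +0.2 kcal/mol and +0.6 kcal/mol in eight of ten: this step lies inside that span. For a next step of this class computed alike, add the class's median to its barrier at B3LYP-D3(BJ)/def2-SVP and allow 0.2 kcal/mol either way for the barrier at B3LYP-D3(BJ)/def2-TZVP: the sum lay that near in eight of ten or more of the steps counted. Taken as it is, this step's barrier at B3LYP-D3(BJ)/def2-SVP misses the one at B3LYP-D3(BJ)/def2-TZVP by 0.3 kcal/mol; once the median is added the distance is 0.1 kcal/mol (the sum: 48.6 kcal/mol): within the allowance. This step is itself among the 100 steps counted.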